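Notes on this step, groups first, straight from the drawing: `C[C:4]1=[CH:5][CH:1]=[CH:9]C1.C[C:6]#[C:7]C#N>>C[C@@:4]12C[C@@H:9]([CH:1]=[CH:5]1)[C:6](C)=[C:7]2C#N`. C4 carries a methyl group and is bonded to the ring methylene, and that same methylene is bonded to C9, which carries only a hydrogen. On the other partner, C6 carries a methyl group and C7 carries the cyano group. The step drawn here, read from left to right, is a Diels-Alder reaction with an alkyne as the dienophile. Two bonds form, C4-C7 and C9-C6, and the reacting atoms make a ring of six atoms. C4-C5 and C1-C9 drop to a single bond, C5-C1 rises to a double bond, and the triple bond C7-C6 ends up double.

The forecaster reasoned that the methylene bridge would keep the diene locked in its reactive shape. The cyano group should lower the empty orbital of the alkyne, and the methyl group on C4 should raise the filled orbital of the diene. The forecaster argued that an alkyne would be a slightly more reluctant partner than an alkene because the transition state would have to bend a linear unit. The forecaster reasoned that two pi bonds traded for two sigma bonds would release a lot of energy, and it expected the bridged bicyclic frame to take part of that back.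

For the numbers, what follows is electronic energy at ωB97M-V/def2-TZVP on geometries from B3LYP-D3(BJ)/def2-SVP in the gas phase, with each barrier counted from the separated molecules, wherever nothing else is named. The climb to the saddle point comes out as a barrier of 19.0 kcal/mol at ωB97M-V/def2-TZVP//B3LYP-D3(BJ)/def2-SVP in the gas phase, in electronic energy, above the separated molecules. The blind forecast of 19.0 kcal/mol for the barrier in electronic energy above the separated molecules at ωB97M-V/def2-TZVP//B3LYP-D3(BJ)/def2-SVP in the gas phase is exactly the calculated value and counts as a hit.

Now the starting point. A second zero sits at the reactant end of the path, and there the calculation has a barrier of 23.5 kcal/mol at ωB97M-V/def2-TZVP//B3LYP-D3(BJ)/def2-SVP in the gas phase, in electronic energy, above the complex of the two partners. Counted from the complex of the two partners the barrier in electronic energy at B3LYP-D3(BJ)/def2-SVP in the gas phase is 6.1 kcal/mol higher than counted from the separated molecules. The depth of the complex is no sharp number here: in a double-zeta basis close partners borrow each other's basis functions, and that lowers both the complex and the transition state by a few kcal/mol against the separated molecules.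

Next thing to vary: the level, on fixed structures. One set of structures, the saddle point and the minima on both sides as optimised at B3LYP-D3(BJ)/def2-SVP, gives a barrier in electronic energy above the separated molecules in the gas phase of 11.3 kcal/mol at B3LYP-D3(BJ)/def2-SVP, 19.2 kcal/mol at B3LYP/6-31G(d), 10.0 kcal/mol at B3LYP-D3(BJ)/6-31G(d), 18.9 kcal/mol at M06-2X/def2-TZVP and 19.0 kcal/mol at ωB97M-V/def2-TZVP. Now shift by shift: with B3LYP-D3(BJ)/def2-SVP as the reference, B3LYP/6-31G(d)//B3LYP-D3(BJ)/def2-SVP gives a barrier, counted from the separated molecules, that is 7.9 kcal/mol higher, in electronic energy in the gas phase. Second entry: with B3LYP-D3(BJ)/def2-SVP as the reference, B3LYP-D3(BJ)/6-31G(d)//B3LYP-D3(BJ)/def2-SVP gives a barrier, counted from the separated molecules, that is 1.3 kcal/mol lower, in electronic energy in the gas phase. Third entry: with B3LYP-D3(BJ)/def2-SVP as the reference, M06-2X/def2-TZVP//B3LYP-D3(BJ)/def2-SVP gives a barrier, counted from the separated molecules, that is 7.6 kcal/mol higher, in electronic energy in the gas phase.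

The medium is the last thing to vary. The barrier, counted from the separated molecules, moves by 0.4 kcal/mol on the way from the gas phase into a conductor-like polarizable continuum model of acetonitrile, at B3LYP-D3(BJ)/def2-SVP, in electronic energy: the two values count as about the same. Staying with that solvent, the barrier, counted from the separated molecules, moves by 0.3 kcal/mol on the way from the gas phase into the SMD (solvation model based on density) continuum model of acetonitrile, at B3LYP-D3(BJ)/def2-SVP, in electronic energy: the two values count as about the same. Turning to the other solvent, the barrier, counted from the separated molecules, moves by 0.1 kcal/mol on the way from the gas phase into a conductor-like polarizable continuum model of toluene, at B3LYP-D3(BJ)/def2-SVP, in electronic energy: the two values count as about the same. In its second model, the barrier, counted from the separated molecules, rises by 1.3 kcal/mol on the way from the gas phase into the SMD (solvation model based on density) continuum model of toluene, at B3LYP-D3(BJ)/def2-SVP, in electronic energy.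

Where does the step lead? The path ends with a -33.8 kcal/mol reaction energy at ωB97M-V/def2-TZVP//B3LYP-D3(BJ)/def2-SVP in the gas phase, in electronic energy, between the minima at the two ends of the path. The geometry's own level has a -29.0 kcal/mol reaction energy at B3LYP-D3(BJ)/def2-SVP in the gas phase, in electronic energy, between the minima at the two ends of the path. The separated partners give a -38.3 kcal/mol reaction energy at ωB97M-V/def2-TZVP//B3LYP-D3(BJ)/def2-SVP in the gas phase, in electronic energy, between the separate, relaxed molecules of the two sides. The blind forecast of -34.0 kcal/mol for the reaction energy in electronic energy between the separate, relaxed molecules of the two sides at ωB97M-V/def2-TZVP//B3LYP-D3(BJ)/def2-SVP in the gas phase lies 4.3 kcal/mol over the calculated value.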